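`C[C:7](=[O:8])[CH:5]=[C:3]=[O:10].CCO[C:4]#[CH:2]`

Bonds to make: O8-C4 forms and C3-C2 forms. Nothing on my list breaks outright. That is where I begin.

I look at the two molecules. One is `C[C:7](=[O:8])[CH:5]=[C:3]=[O:10]`. It carries a chain of four reacting atoms, O8, C7, C5, C3, with O10 hanging on C3. The other is `CCO[C:4]#[CH:2]`, an alkyne with an ethoxy group on C4 and a hydrogen on C2. O8 goes to C4. C3 goes to C2. Both ends of the chain meet both ends of the alkyne, so a ring closes. The product is `CCO[c:4]1[o:8][c:7](C)[cH:5][c:3](=[O:10])[cH:2]1`. I count its ring: O8, C7, C5, C3, C2, C4. Six atoms as drawn.

Now the bonds inside. O8-C7 drops to a single bond. C7-C5 rises to a double bond. C5-C3 drops to a single bond. The triple bond C4-C2 becomes a double bond in the drawing. O10 stays outside the ring, still drawn double to its carbon. I commit to that bookkeeping and move on.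

The saddle point and the minima on both sides were optimised at B3LYP-D3(BJ)/def2-SVP in the gas phase. Every other level is a single point on those geometries. Five other levels are at hand.

What is open? How high is the barrier at the geometry's own level? How far does that number differ when the level changes? And how much energy does the ring closure release?

I need a convention before any energy: energies are given in electronic energy at B3LYP-D3(BJ)/def2-SVP in the gas phase, unless something else is named, and a barrier is counted from the separated molecules.

Shifts come now, one level after another. I start by leaving out the dispersion term and using the Pople basis: going from B3LYP-D3(BJ)/def2-SVP to B3LYP/6-31G(d)//B3LYP-D3(BJ)/def2-SVP, in electronic energy in the gas phase, raises the barrier, counted from the separated molecules, by 4.7 kcal/mol. Next, the same plain functional with the geometry's own basis: going from B3LYP-D3(BJ)/def2-SVP to B3LYP/def2-SVP//B3LYP-D3(BJ)/def2-SVP, in electronic energy in the gas phase, raises the barrier, counted from the separated molecules, by 5.9 kcal/mol. Then the geometry's functional with the triple-zeta basis: going from B3LYP-D3(BJ)/def2-SVP to B3LYP-D3(BJ)/def2-TZVP//B3LYP-D3(BJ)/def2-SVP, in electronic energy in the gas phase, raises the barrier, counted from the separated molecules, by 3.2 kcal/mol. Now the second functional, in two basis sets. For its split-valence variant, going from B3LYP-D3(BJ)/def2-SVP to ωB97X-D/def2-SVP//B3LYP-D3(BJ)/def2-SVP, in electronic energy in the gas phase, raises the barrier, counted from the separated molecules, by 4.8 kcal/mol. For its triple-zeta variant, going from B3LYP-D3(BJ)/def2-SVP to ωB97X-D/def2-TZVP//B3LYP-D3(BJ)/def2-SVP, in electronic energy in the gas phase, raises the barrier, counted from the separated molecules, by 7.7 kcal/mol.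

Now the barriers themselves, starting at the geometry's own level. In the calculation, with the saddle point and the minima on both sides kept as optimised at B3LYP-D3(BJ)/def2-SVP, the barrier in electronic energy above the separated molecules in the gas phase comes to 2.4 kcal/mol at B3LYP-D3(BJ)/def2-SVP, 7.1 kcal/mol at B3LYP/6-31G(d), 8.3 kcal/mol at B3LYP/def2-SVP, 5.7 kcal/mol at B3LYP-D3(BJ)/def2-TZVP, 7.2 kcal/mol at ωB97X-D/def2-SVP and 10.1 kcal/mol at ωB97X-D/def2-TZVP.

Last question, the reaction energy. At the geometry's own level the ring closure has a reaction energy in electronic energy between the separate, relaxed molecules of the two sides at B3LYP-D3(BJ)/def2-SVP in the gas phase that comes to -75.0 kcal/mol. Then I note a reaction energy in electronic energy between the separate, relaxed molecules of the two sides at B3LYP/6-31G(d)//B3LYP-D3(BJ)/def2-SVP in the gas phase that comes to -70.7 kcal/mol. Beside it stands a reaction energy in electronic energy between the separate, relaxed molecules of the two sides at B3LYP/def2-SVP//B3LYP-D3(BJ)/def2-SVP in the gas phase that comes to -69.1 kcal/mol. The triple-zeta single point yields a reaction energy in electronic energy between the separate, relaxed molecules of the two sides at B3LYP-D3(BJ)/def2-TZVP//B3LYP-D3(BJ)/def2-SVP in the gas phase that comes to -67.7 kcal/mol. With the second functional I find a reaction energy in electronic energy between the separate, relaxed molecules of the two sides at ωB97X-D/def2-SVP//B3LYP-D3(BJ)/def2-SVP in the gas phase that comes to -77.4 kcal/mol. The remaining level returns a reaction energy in electronic energy between the separate, relaxed molecules of the two sides at ωB97X-D/def2-TZVP//B3LYP-D3(BJ)/def2-SVP in the gas phase that comes to -70.4 kcal/mol.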